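Question: what happens, bond by bond and in energy, when the four-membered ring of `CN(C)C(=O)[C@H]1CN(C)C1=O` comes apart into `C=CC(=O)N(C)C` and `CN=C=O`?

Answer: start with the groups on the reacting atoms in `CN(C)C(=O)[C@H:7]1[CH2:4][N:9](C)[C:8]1=O`. C7 carries the dimethylamide group and one hydrogen, and it is bonded to C4 and to C8. C8 is the ring carbonyl carbon, and it is bonded to N9. N9 carries a methyl group and is bonded to C4. C4 is a methylene end with two hydrogens and no other group. The dimethylamide group and the ring carbonyl thus stand on neighbouring ring atoms. The drawn ring has four members.

Setting the products beside the reactant shows what must change. C7-C8 breaks and C4-N9 breaks. C7-C4 rises to a double bond and N9-C8 rises to a double bond. The ring atoms therefore leave in pairs: C7 and C4 go off with the dimethylamide group, while N9 and C8 go off with the methyl group and the carbonyl oxygen. No bond to hydrogen stands among the changes.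

As drawn, from left to right, this step is a [2+2] cycloreversion of a beta-lactam to an alkene and an isocyanate.

By bond order is meant the Wiberg bond order in the IAO basis.

What should one look for, given these structures alone? The forecaster reasoned that breaking C7-C8 would leave negative charge on C7. That charge should spread onto the carbonyl of the dimethylamide group. Positive character should stay on C8 and should be shared with N9. Breaking C4-N9 would instead put charge on a methylene carbon with no such help. The forecaster mistakenly held that the nitrogen would get no comparable aid either, though negative charge on N9 can spread onto the ring carbonyl. On that mistaken premise, the dimethylamide group on C7 should decide which bond goes first. C7-C8 was thus expected to lengthen and weaken before C4-N9. The forecaster pictured one continuous stage with a single saddle and no hidden intermediate. The transition state should sit roughly midway through the bond changes. The forecaster reasoned that the height of the barrier would be set by the loss of two strong sigma bonds, against fragments that would gain only modest stabilisation.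

Now the path itself, from the reactant end towards the product end. The level is B3LYP-D3(BJ)/def2-SVP in the gas phase and the energies are given in electronic energy, unless something else is named; a barrier is counted from the minimum at the reactant end of the path.

The place to begin is the pair of ring bonds that break, looked at near the start of the stretch.

At 1% of the stretch of the path in which the bonds change the electronic energy at B3LYP-D3(BJ)/def2-SVP in the gas phase is 16.0 kcal/mol above the minimum at the reactant end of the path, with C7-C8 at 1.57 Å (bond order 0.87), C4-N9 at 1.67 Å (0.90).

From there the eye goes to the highest point of the path. Where does the transition state lie?

The transition state lies at 64% of the stretch of the path in which the bonds change.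

The climb to it comes out as a barrier of 56.5 kcal/mol in electronic energy above the minimum at the reactant end of the path at B3LYP-D3(BJ)/def2-SVP in the gas phase. Beside it stands a barrier of 58.6 kcal/mol in electronic energy above the minimum at the reactant end of the path at ωB97M-V/def2-TZVP//B3LYP-D3(BJ)/def2-SVP in the gas phase.

The blind forecast of 45.0 kcal/mol for the barrier in electronic energy above the minimum at the reactant end of the path at B3LYP-D3(BJ)/def2-SVP in the gas phase came out 11.5 kcal/mol too low.

For the place of the saddle point along the stretch, the blind forecast that the transition state would be central does not hold: judged by how far the bond changes have come, the transition state is late.

Past the saddle point, the two breaking ring bonds are again the thing to look at, together with the energy that remains.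

At 74% of the stretch of the path in which the bonds change the electronic energy at B3LYP-D3(BJ)/def2-SVP in the gas phase is 54.9 kcal/mol above the minimum at the reactant end of the path, with C7-C8 at 2.14 Å (bond order 0.21), C4-N9 at 2.17 Å (0.17). The point at 74% of that stretch is not the path's end: its energy stands 43.7 kcal/mol above the minimum at the product end of the path. The calculation gives a reaction energy of 11.2 kcal/mol in electronic energy between the minima at the two ends of the path at B3LYP-D3(BJ)/def2-SVP in the gas phase.

Do the two breaking bonds change together or one after the other?

C7-C8 is half changed at 57% of the stretch of the path in which the bonds change. C4-N9 is half changed at 52% of that stretch.

As for the sequence, the blind forecast that C7-C8 would change before C4-N9 along the path stays open: the calculation does not settle it.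

And how many stages does the whole stretch of bond change have?

The forecast that the path would run in one stage holds: along the path the bonds change in one stage.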